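Question: how high is the barrier of the cycloaddition `Br[c:6]1[cH:8][cH:3]o[cH:4]1.CO/[CH:5]=[CH:9]/[N+](=O)[O-]>>CO[C@@H:5]1[C@@H:4]2O[C@@H:3]([CH:8]=[C:6]2Br)[C@H:9]1[N+](=O)[O-]`, and what does that figure become as the kind of energy changes?

Read the structures as drawn. In `Br[c:6]1[cH:8][cH:3]o[cH:4]1` the ring has five atoms; C3 and C4 flank the ring oxygen, C6 bears the bromine, and C8 bears a hydrogen. In `CO/[CH:5]=[CH:9]/[N+](=O)[O-]` C5 carries the methoxy group and C9 the nitro group. The bonds C3-C9 and C4-C5 form, C8-C6 rises to a double bond, and C9-C5 drops to a single bond. The ring oxygen ends as a bridge in `CO[C@H]1[C@H]([N+](=O)[O-])[C@@H]2C=C(Br)[C@H]1O2`. The reacting atoms make a ring of six at the transition state, and the path is the endo one.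

The forecaster reasoned that the furan would be a poor diene, since it should give up its ring stabilisation on reacting. It thought that the bromine would weaken the diene further. The methoxy group was expected to offset part of the help from the nitro group, so the climb should be large for a cycloaddition. For the reaction energy the forecaster argued that two new sigma bonds would be set against that same stabilisation given up, so the adduct should lie only mildly below the reactants.

A convention comes before any energy: the level is ωB97M-V/def2-TZVP//B3LYP-D3(BJ)/def2-SVP in the gas phase and the energies are given in electronic energy, unless something else is named; a barrier is counted from the separated molecules. The calculation gives a barrier in electronic energy above the separated molecules at ωB97M-V/def2-TZVP//B3LYP-D3(BJ)/def2-SVP in the gas phase that comes to 22.7 kcal/mol. On this height, the blind forecast of 22.5 kcal/mol for the barrier in electronic energy above the separated molecules at ωB97M-V/def2-TZVP//B3LYP-D3(BJ)/def2-SVP in the gas phase came out 0.2 kcal/mol too low, which counts as a hit. The blind forecast of -9.0 kcal/mol for the reaction energy in electronic energy between the separate, relaxed molecules of the two sides at ωB97M-V/def2-TZVP//B3LYP-D3(BJ)/def2-SVP in the gas phase came out 3.5 kcal/mol too high.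

Now the kinds of energy in turn. With the vibrational ground level included, going from electronic energy to electronic energy with zero-point energy at B3LYP-D3(BJ)/def2-SVP in the gas phase moves the barrier, counted from the separated molecules, by 0.9 kcal/mol, which counts as about the same. Next, going from electronic energy to enthalpy at B3LYP-D3(BJ)/def2-SVP in the gas phase moves the barrier, counted from the separated molecules, by 0.4 kcal/mol, which counts as about the same. The following change of kind is another matter: going from electronic energy to free energy (harmonic, 1 atm) at B3LYP-D3(BJ)/def2-SVP in the gas phase raises the barrier, counted from the separated molecules, by 14.6 kcal/mol. With the other treatment of the soft vibrations, going from electronic energy to free energy (low modes after Grimme, 1 atm) at B3LYP-D3(BJ)/def2-SVP in the gas phase raises the barrier, counted from the separated molecules, by 15.2 kcal/mol. The standard state of a free energy for dissolved species fixes every species at unit molar concentration in place of unit pressure. In that convention the saddle point has a barrier in free energy (low modes after Grimme, 1 M) above the separated molecules at ωB97M-V/def2-TZVP//B3LYP-D3(BJ)/def2-SVP in the gas phase that comes to 36.0 kcal/mol.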